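Start with what you can read straight off the drawing. The two partners are `[CH2:8]=[NH+:5][CH2-:4]` and `N#CC[CH:2]=[CH2:1]`. What sits on the reacting atoms? On the three-atom partner, C4 and C8 are methylene ends, and N5 stands between them with one hydrogen on it. Nothing but hydrogen sits on any of those three atoms. As drawn, N5 carries a formal plus charge and C4 a formal minus charge. On the alkene, C1 is a bare methylene end, while C2 carries one hydrogen and the one real substituent of the whole system, a cyanomethyl group. That group is joined to C2 through its methylene, and the cyano group sits on that methylene.

Here is the reaction as drawn: `[CH2:8]=[NH+:5][CH2-:4].N#CC[CH:2]=[CH2:1]>>N#CC[C@@H:2]1[CH2:4][NH:5][CH2:8][CH2:1]1`. You can count what changes. Two bonds form, C8-C1 and C4-C2. C1-C2 drops to a single bond, and C8-N5 drops to a single bond. A ring of five atoms closes with nitrogen in it, and C2 becomes its one stereocentre.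

So where is the fork? Both paths make the same two bonds, so the bonds alone cannot tell you which path is which. What separates them, then? A name. Path 1 goes through an endo transition state and ends at `N#CC[C@@H]1CCNC1`. Path 2 goes through an exo transition state and ends at `N#CC[C@H]1CCNC1`. Both names refer to the cyanomethyl group. The two products as drawn are mirror images, but the hand shown is arbitrary: each path gives both enantiomers.

What would you guess from the structures alone? Here is what a forecaster expected without seeing a single number. The forecaster reasoned that the cyanomethyl group would bring no conjugated system to the alkene. It reasoned that the endo shape could bring the cyano nitrogen within reach of the positive nitrogen N5, and it thought that the exo shape could not. The forecaster expected that this attraction would outweigh a slight repulsion between the methylene of the group and the hydrogens of the partner. The forecaster expected that path 1 would have the lower barrier, and it thought that path 2 would stay close behind.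

Now for the energies, and one convention: unless the sentence names something else, read every energy as electronic energy at ωB97M-V/def2-TZVP on geometries from B3LYP-D3(BJ)/def2-SVP in the gas phase and every barrier as measured from the separated molecules. As to the ordering of the two barriers, the blind forecast that path 1 would have the lower barrier holds: the barrier in electronic energy above the separated molecules at ωB97M-V/def2-TZVP//B3LYP-D3(BJ)/def2-SVP in the gas phase on path 1, -4.7 kcal/mol, is lower than that on path 2, -2.3 kcal/mol. The blind forecast of 1.0 kcal/mol for the gap by which path 1 would lie below the other, both barriers taken in electronic energy above the separated molecules at ωB97M-V/def2-TZVP//B3LYP-D3(BJ)/def2-SVP in the gas phase, came out 1.4 kcal/mol too small, which counts as a hit.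

Put the two paths on one scale. The barrier in electronic energy above the separated molecules at ωB97M-V/def2-TZVP//B3LYP-D3(BJ)/def2-SVP in the gas phase of path 2 lies 2.4 kcal/mol above that of path 1. Path 1 is favoured over path 2, of the paths computed.

Now follow each path to its transition state. You need a measure for that: the bond orders are of Wiberg's kind, in the IAO basis, at B3LYP-D3(BJ)/def2-SVP. How far along the path do these saddle points lie? The transition state is early in both paths.

Take the endo shape: C8-C1 at the transition state of path 1, 2.48 Å, is shorter than C4-C2, 2.54 Å. How far have those two bonds come? C8-C1 and C4-C2 are about equally far along at the transition state of path 1.

Turn to the exo shape: C8-C1 at the transition state of path 2, 2.47 Å, is shorter than C4-C2, 2.56 Å. And the progress there? At the transition state of path 2, C8-C1 and C4-C2 are about equally far along.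

Stand the two saddle points next to each other. The two paths are about the same in the C8-C1 distance, the C4-C2 distance, the mean share of their change in bond order that the two forming bonds have made and the synchronicity, all at the transition state.

What about the two ends of the reaction? The reaction energy in electronic energy between the separate, relaxed molecules of the two sides at ωB97M-V/def2-TZVP//B3LYP-D3(BJ)/def2-SVP in the gas phase on path 1, -74.8 kcal/mol, and that on path 2, -73.9 kcal/mol, are about the same. Enantiomers are equal in energy, so that small gap can only come from the conformers computed.

And with the method that supplied the geometries? The barrier in electronic energy above the separated molecules at B3LYP-D3(BJ)/def2-SVP in the gas phase on path 2, -4.7 kcal/mol, is higher than that on path 1, -7.5 kcal/mol.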